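Question: for the fragmentation `[H]/[N:6]=[C:5](\C)[NH:9][NH:3][CH:8](C)C>>C[C:8](C)=[NH:3].[H]/[N:9]=[C:5](\C)[NH2:6]`, what did a forecast made from the structures alone say about the barrier, about the two breaking bonds and about the look of the transition state, and what does the calculation give?

The forecaster thought at once of a cyclic hydrogen shift that splits the molecule. It pictured H8 handed from C8 to N6 around a ring of six atoms. The forecaster reasoned that the link between the two hydrazine nitrogens would be weak and should give willingly. It reasoned that the imine nitrogen of the amidine carries a lone pair and should be a ready place for the hydrogen to land. The forecaster argued that the lone pair on N3 would steady the double-bond character growing at C8. The methyl groups were thought to add a slight further help. Against this, the forecaster judged that a rigid ring with a hydrogen held between carbon and nitrogen should be costly. It reasoned that the bond from a saturated carbon to hydrogen would need much stretching. On balance the forecaster expected a barrier somewhat under that of an all-carbon relative. For the geometry, the forecaster pictured H8-C8 as stretched with the hydrogen not yet handed over, and it pictured N9-N3 as elongated though not severed. A saddle point balanced between the two sides was what the forecaster concluded, and its guess was central.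

Now the structures as drawn. In the reactant `[H]/[N:6]=[C:5](\C)[NH:9][NH:3][CH:8](C)C` the atoms H8, C8, N3, N9, C5 and N6 make up the six-membered ring of the transition state. Between reactant and products N6-H8 forms, H8-C8 breaks and N9-N3 breaks. C8-N3 rises to a double bond in the imine `C[C:8](C)=[NH:3]`. C5-N9 rises to a double bond and C5-N6 drops to a single bond in the amidine `[H]/[N:9]=[C:5](\C)[NH2:6]`.

At the saddle point the calculation gives N6-H8 at 1.39 Å and H8-C8 at 1.28 Å and N9-N3 at 1.93 Å at the transition state. On what the next quantities mean: the charges are IAO charges and the bond orders are of Wiberg's kind, in the IAO basis, at B3LYP-D3(BJ)/def2-SVP on the data set's geometries. For the three bonds that form or break, the calculation gives a bond order of 0.38 for N6-H8 at the transition state, a bond order of 0.50 for H8-C8 and a bond order of 0.54 for N9-N3. The three bonds drawn with a changed order show a bond order of 1.29 for C8-N3, a bond order of 1.42 for C5-N9 and a bond order of 1.46 for C5-N6. On the hydrogen and its two partners: H8-C8 and N6-H8 are about equally far along at the transition state. On the two breaking bonds: at the transition state, N9-N3 and H8-C8 are about equally far along. As a whole, on average the three forming and breaking bonds stand at 44% of their change in bond order at the transition state, and the calculation gives a synchronicity of 0.97 at the transition state.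

The energies need a convention: what follows is electronic energy at B3LYP-D3/TZVP in the gas phase wherever nothing else is named, with each barrier counted from the reactant as the data set optimised it on its own. The RGD1 data set gives the energies, at B3LYP-D3/TZVP; ours, on the set's geometries, are the bond orders and charges, at B3LYP-D3(BJ)/def2-SVP; the set assigned the saddle point to this reaction with a trained classifier, and it reports no path followed from it at a DFT level. For the forward step the calculation gives a barrier of 43.8 kcal/mol in electronic energy at B3LYP-D3/TZVP in the gas phase (above the reactant as the data set optimised it on its own). Between the two sides it gives a -12.3 kcal/mol reaction energy in electronic energy at B3LYP-D3/TZVP in the gas phase (between the molecules of the two sides, each as the data set optimised it on its own). For the back reaction it gives a reverse barrier of 56.1 kcal/mol in electronic energy at B3LYP-D3/TZVP in the gas phase (above the separate products, each as the data set optimised it on its own).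

The verdicts, item by item. On the bond from carbon to hydrogen: the blind forecast of 1.35 Å for H8-C8 at the transition state was 0.07 Å too long, which counts as a hit. On the bond between the two nitrogens: the forecast of 1.90 Å for N9-N3 was 0.03 Å too short, which counts as a hit. On the look of the saddle point: the blind forecast that the transition state would be central holds: the saddle point is central. On the height: the blind forecast of 38.0 kcal/mol for the barrier in electronic energy at B3LYP-D3/TZVP in the gas phase (above the reactant as the data set optimised it on its own) was 5.8 kcal/mol too low.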